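Note to self: one group swapped, the rest untouched. The reaction as drawn is `[CH:8]#[N+:3][CH2-:9].COC(=O)[CH:7]=[CH2:6]>>COC(=O)[C@@H:7]1[CH:8]=[N:3][CH2:9][CH2:6]1`. The reactant `[CH:8]#[N+:3][CH2-:9]` has C8 and C9 as its two ends, and the alkene `COC(=O)[CH:7]=[CH2:6]` has C7 and C6 as the carbons of its double bond. C8-C7 and C9-C6 form. The product `COC(=O)[C@@H]1C=NCC1` contains a five-membered ring.

The swapped group sits on C7, an atom that gains a bond, while C6 carries only hydrogens. In the methoxycarbonyl member the ester carbon is bonded straight to C7. In the cyanomethyl member, with the alkene `[CH2:6]=[CH:7]CC#N`, a methylene stands between C7 and the cyano group.

The forecaster reasoned that the reactant with C8 and C9 would act as the electron donor. It expected the ester to pull electron density from the double bond and lower its empty orbital. The forecaster judged that the cyano group would exert only an inductive pull through the methylene. It expected the methoxycarbonyl member to have the clearly lower barrier, and it guessed a size for the gap.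

Energies first: unless the sentence names something else, read every energy as electronic energy at ωB97M-V/def2-TZVP on geometries from B3LYP-D3(BJ)/def2-SVP in the gas phase and every barrier as measured from the separated molecules. The blind forecast that the methoxycarbonyl member would have the lower barrier holds: the barrier in electronic energy above the separated molecules at ωB97M-V/def2-TZVP//B3LYP-D3(BJ)/def2-SVP in the gas phase for the cyanomethyl member, 5.0 kcal/mol, is higher than that for the methoxycarbonyl member, 1.8 kcal/mol. For the size of the gap, the blind forecast of 5.0 kcal/mol for the gap by which the methoxycarbonyl member would lie below the other, both barriers taken in electronic energy above the separated molecules at ωB97M-V/def2-TZVP//B3LYP-D3(BJ)/def2-SVP in the gas phase, came out 1.8 kcal/mol too large, which counts as a hit. Computed member against member, the barrier in electronic energy above the separated molecules at ωB97M-V/def2-TZVP//B3LYP-D3(BJ)/def2-SVP in the gas phase of the methoxycarbonyl member lies 3.2 kcal/mol below that of the cyanomethyl member.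

Now the transition states, where the bond orders are of Wiberg's kind, in the IAO basis and the charges are IAO charges, at B3LYP-D3(BJ)/def2-SVP. The transition state is early in both members. The bond at the carbon with the swapped group comes next. C8-C7 at the transition state of the methoxycarbonyl member, 2.51 Å, is longer than that bond at the transition state of the cyanomethyl member, 2.42 Å.

Then each member's two forming bonds go side by side. C8-C7 at the transition state of the methoxycarbonyl member, 2.51 Å, is longer than C9-C6, 2.39 Å. C8-C7 at the transition state of the cyanomethyl member, 2.42 Å, and C9-C6, 2.40 Å, are about the same, and at the transition state of the cyanomethyl member, C9-C6 and C8-C7 are about equally far along.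

C9-C6 forms at the alkene end that carries only hydrogens. The two members are about the same in the C9-C6 distance and the charge on C9, all at the transition state.

The charges on the carbons that gain bonds remain to compare. At C7, the atom with the group, the charge on C7 at the transition state of the methoxycarbonyl member, -0.20 e, is more negative than that at the transition state of the cyanomethyl member, -0.14 e. At C6, the charge on C6 at the transition state of the cyanomethyl member, -0.32 e, is more negative than that at the transition state of the methoxycarbonyl member, -0.28 e. On the reactant side of the other forming bond, the charge on C8 at the transition state of the cyanomethyl member, -0.13 e, is more negative than that at the transition state of the methoxycarbonyl member, -0.10 e.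

Where the step ends: the reaction energy in electronic energy between the separate, relaxed molecules of the two sides at ωB97M-V/def2-TZVP//B3LYP-D3(BJ)/def2-SVP in the gas phase for the cyanomethyl member, -76.2 kcal/mol, and that for the methoxycarbonyl member, -75.6 kcal/mol, are about the same.

And the C8-C7 distance at the transition state, set beside the barrier?

In this pair the lower barrier in electronic energy above the separated molecules at ωB97M-V/def2-TZVP//B3LYP-D3(BJ)/def2-SVP in the gas phase goes with the longer C8-C7 distance at the transition state.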